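Two molecules, `[CH:5]#[N+:2][NH-:4]` and `C[C:8](C(=O)C(F)(F)F)=[CH2:6]`, can join in two ways, and a careful reader begins by asking what actually differs between those ways. The molecule `[CH:5]#[N+:2][NH-:4]` is a chain: C5 is bonded to N2 and N2 to N4, with a formal plus charge on N2 and a formal minus charge on N4. The ends of the chain are C5 and N4. The molecule `[CH2:6]=[C:8](C)C(=O)C(F)(F)F` has the double bond C6-C8. C6 is its methylene end, and C8 carries the methyl group and the carbonyl group with its trifluoromethyl group.

Each end of the chain can go to either end of the double bond. On the substituted carbon at nitrogen path, `[CH:5]#[N+:2][NH-:4].C[C:8](C(=O)C(F)(F)F)=[CH2:6]>>C[C@:8]1(C(=O)C(F)(F)F)[NH:4][N:2]=[CH:5][CH2:6]1`, C5-C6 forms and N4-C8 forms. The product has C8 bonded to N4, and the methylene carbon C6 sits between C8 and C5. On the substituted carbon at carbon path, `[CH:5]#[N+:2][NH-:4].C[C:8](C(=O)C(F)(F)F)=[CH2:6]>>C[C@:8]1(C(=O)C(F)(F)F)[CH:5]=[N:2][NH:4][CH2:6]1`, C5-C8 forms and N4-C6 forms. That product has C8 bonded to C5, and the methylene carbon C6 sits between C8 and N4. Both products hold a five-membered ring with C5 double-bonded to N2, and on both paths C6-C8 drops to a single bond.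

The drawings settle which atoms end up joined, and they stop there. What has to be known next? How far has each new bond come at its transition state? Do the two new bonds keep pace on each path? How high is each barrier, and which path has the smaller one?

Take the substituted carbon at nitrogen path. At its transition state the reacting atoms form a ring of five atoms, and the carbonyl group is s-trans to the double bond C6-C8. Any claim about progress needs a measure, and here by bond order is meant the Wiberg bond order in the IAO basis, at B3LYP-D3(BJ)/def2-SVP. With that measure in hand, C5-C6 has made 28% of its change in bond order at the transition state of the substituted carbon at nitrogen path, and N4-C8 has made 13% of its change in bond order. On average the two forming bonds stand at 20% of their change in bond order. Do the two bonds keep pace here? C5-C6 is further along than N4-C8 at the transition state of the substituted carbon at nitrogen path. This saddle point carries a synchronicity of 0.63 at the transition state of the substituted carbon at nitrogen path.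

Now the same questions go to the substituted carbon at carbon path, whose transition state is also a ring of five reacting atoms, with the carbonyl group s-trans to the double bond C6-C8. In the calculation, C5-C8 has made 20% of its change in bond order at the transition state of the substituted carbon at carbon path, and N4-C6 has made 30% of its change in bond order. On average the two forming bonds stand at 25% of their change in bond order. This saddle point carries a synchronicity of 0.79 at the transition state of the substituted carbon at carbon path.

Bond orders give shares of a change, and the height of a barrier is a separate quantity. For the heights, what follows is electronic energy at ωB97M-V/def2-TZVP on geometries from B3LYP-D3(BJ)/def2-SVP in the gas phase, with each barrier counted from the separated molecules, wherever nothing else is named. How do the two barriers stand? In the calculation, from the substituted carbon at carbon path to the substituted carbon at nitrogen path the barrier in electronic energy above the separated molecules at ωB97M-V/def2-TZVP//B3LYP-D3(BJ)/def2-SVP in the gas phase goes down by 1.4 kcal/mol, from 3.2 kcal/mol to 1.8 kcal/mol. With both barriers in hand, the substituted carbon at nitrogen path is favoured over the substituted carbon at carbon path, of the paths computed.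

What sets the two transition states apart? A sceptic asks about their place along each path. The transition state is early in both paths. And the shares of bond order, path beside path? The mean share of their change in bond order that the two forming bonds have made at the transition state of the substituted carbon at carbon path, 25%, and that at the transition state of the substituted carbon at nitrogen path, 20%, are about the same. Does the balance between the two new bonds differ? The synchronicity at the transition state of the substituted carbon at carbon path, 0.79, is larger than that at the transition state of the substituted carbon at nitrogen path, 0.63.

The two products also differ, in the atom that C8 is bonded to, and that leaves the ends of the paths to compare. The reaction energy in electronic energy between the separate, relaxed molecules of the two sides at ωB97M-V/def2-TZVP//B3LYP-D3(BJ)/def2-SVP in the gas phase on the substituted carbon at nitrogen path, -65.1 kcal/mol, is lower than that on the substituted carbon at carbon path, -63.1 kcal/mol.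

One check remains, a second reading of the barriers from the method behind the geometries. The barrier in electronic energy above the separated molecules at B3LYP-D3(BJ)/def2-SVP in the gas phase on the substituted carbon at nitrogen path, -3.1 kcal/mol, is lower than that on the substituted carbon at carbon path, -0.4 kcal/mol.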